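Let us put the step on the board and leave it there while we talk: `CS(=O)(=O)[C:5]([CH:7]=[CH2:2])=[CH2:4].Fc1cc(F)cc([CH:9]=[O:8])c1>>CS(=O)(=O)[C:5]1=[CH:7][CH2:2][O:8][C@H:9](c2cc(F)cc(F)c2)[CH2:4]1`.

At first sight the forecaster thought the electronics were mismatched. It reasoned that the sulfonyl group would withdraw strongly from the diene. It also reasoned that the two fluorine atoms and the carbonyl would leave the aldehyde poor in electrons. The forecaster concluded that neither molecule would offer a good donor orbital. With no acid on the carbonyl, the climb should be well above that of a matched pair.

Now let us read what is drawn, atom by atom. The chain runs C4, C5, C7, C2, with a methylene end at C4 and another at C2. The methanesulfonyl group stands on C5. The aldehyde carbon C9 carries the difluorophenyl ring and is doubly bonded to O8. Partner A is `[CH2:2]=[CH:7][C:5](=[CH2:4])S(C)(=O)=O`, which bears C2, C4, C5 and C7, and partner B is `[O:8]=[CH:9]c1cc(F)cc(F)c1`, which bears O8 and C9. Two bonds form, C4-C9 and C2-O8, and a six-membered ring closes. In the drawn product O8 links C2 to C9, and the sulfonyl group stays on C5. C5-C7 rises to a double bond. C4-C5 and C7-C2 drop to single bonds, and C9-O8 drops to a single bond.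

As drawn, from left to right, this step is a hetero-Diels-Alder reaction of a diene with a heterodienophile.

The forecaster then turned to the two contacts. It judged the aldehyde oxygen to be the most nucleophilic site present. It mistook C2 for the electrophilic end of the sulfonyl-bearing chain; with the sulfonyl group on C5, that end is C4. The forecaster expected the contact between C2 and O8 to be well developed at the saddle point. The forecaster reasoned that C4 and C9 would pair two electrophilic carbons, and that this contact would stay long. The forecaster pictured a saddle point neither clearly early nor clearly late, with one bond well advanced and the other barely begun.

With all that on the board, we go to the calculation and begin with the geometry. The transition state it locates is exo, and the reacting atoms form a ring of six atoms. We start with the carbon-carbon contact, where the optimised structure has C4-C9 at 2.15 Å at the transition state. The forecast of 2.50 Å for C4-C9 came out 0.35 Å too long. For scale, we write beside it C4-C9 at 1.54 Å at the product end of the path.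

Over on the oxygen side, the saddle point has C2-O8 at 1.93 Å at the transition state. The forecast of 1.98 Å for C2-O8 came out 0.05 Å too long, which counts as a hit. The matching entry on our board is C2-O8 at 1.41 Å at the product end of the path.

Next we look at the bonding. The charges are IAO charges and the bond orders are of Wiberg's kind, in the IAO basis, at B3LYP-D3(BJ)/def2-SVP. The two new bonds carry C4-C9 with a bond order of 0.41 at the transition state and C2-O8 with a bond order of 0.44. Along the chain we write down C5-C7 with a bond order of 1.42, C4-C5 with a bond order of 1.42 and C7-C2 with a bond order of 1.39. The old carbonyl appears as C9-O8 with a bond order of 1.41. C4-C9 has covered 43% of the way to its product bond order, and C2-O8 has covered 45% of the way to its product bond order. At the transition state, C2-O8 and C4-C9 are about equally far along. The forecast of one bond well advanced and the other barely begun does not hold. The two forming bonds have made 44% of their change in bond order on average at the transition state, with a synchronicity of 0.98 at the transition state. Along the path the bonds change in one stage. The blind forecast that the transition state would be central holds: the saddle point is central.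

What about the electrons passing between the molecules? Partner A has given up 0.18 e of charge at the transition state, and partner B has taken up 0.18 e of charge at the transition state. For the frontier orbitals we note the HOMO of partner A at -7.4 eV at B3LYP-D3(BJ)/def2-SVP and the LUMO of partner A at -1.8 eV at B3LYP-D3(BJ)/def2-SVP. Opposite them we note the HOMO of partner B at -7.5 eV at B3LYP-D3(BJ)/def2-SVP and the LUMO of partner B at -2.4 eV at B3LYP-D3(BJ)/def2-SVP. The gap from the HOMO of partner B to the LUMO of partner A at B3LYP-D3(BJ)/def2-SVP, 5.7 eV, is larger than the gap from the HOMO of partner A to the LUMO of partner B at B3LYP-D3(BJ)/def2-SVP, 5.0 eV.

Now we need energies. Unless the sentence names something else, read every energy as electronic energy at ωB97M-V/def2-TZVP on geometries from B3LYP-D3(BJ)/def2-SVP in the gas phase and every barrier as measured from the separated molecules. What does it cost to bring the two molecules into their saddle-point shapes, and what comes back? The 27.0 kcal/mol of electronic energy to distort partner A, the 11.6 kcal/mol of electronic energy to distort partner B and the electronic interaction energy of -18.6 kcal/mol between them add up to the barrier of 20.0 kcal/mol in electronic energy above the separated molecules at B3LYP-D3(BJ)/def2-SVP in the gas phase.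

Let us see how the surrounding medium enters. The barrier, counted from the separated molecules, moves by 0.5 kcal/mol on the way from the gas phase into the SMD (solvation model based on density) continuum model of acetonitrile, at B3LYP-D3(BJ)/def2-SVP, in electronic energy: the two values count as about the same. Then the other medium on our board: the barrier, counted from the separated molecules, moves by 0.2 kcal/mol on the way from the gas phase into the SMD (solvation model based on density) continuum model of toluene, at B3LYP-D3(BJ)/def2-SVP, in electronic energy: the two values count as about the same.

Across the whole step, from one side of the arrow to the other, we have a -29.4 kcal/mol reaction energy in electronic energy between the separate, relaxed molecules of the two sides at ωB97M-V/def2-TZVP//B3LYP-D3(BJ)/def2-SVP in the gas phase.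

That leaves the height of the barrier, the last entry on the board. One set of structures, the saddle point and the minima on both sides as optimised at B3LYP-D3(BJ)/def2-SVP, gives a barrier in electronic energy above the separated molecules in the gas phase of 20.0 kcal/mol at B3LYP-D3(BJ)/def2-SVP, 27.7 kcal/mol at B3LYP/6-31G(d), 21.9 kcal/mol at M06-2X/6-31G(d), 24.8 kcal/mol at M06-2X/def2-TZVP and 25.1 kcal/mol at ωB97M-V/def2-TZVP. The blind forecast of 29.0 kcal/mol for the barrier in electronic energy above the separated molecules at ωB97M-V/def2-TZVP//B3LYP-D3(BJ)/def2-SVP in the gas phase came out 3.9 kcal/mol too high.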